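`CC[CH:6]=[N+:3]=[N-:1].C[C:2](C(=O)C(F)(F)F)=[CH2:8]`

Notes for later me. The ring to keep in view has five atoms: C6, N3, N1, C8 and C2, in that order around the ring.

The step as drawn is `CC[CH:6]=[N+:3]=[N-:1].C[C:2](C(=O)C(F)(F)F)=[CH2:8]>>CC[C@@H:6]1[N:3]=[N:1][CH2:8][C@:2]1(C)C(=O)C(F)(F)F`. The step drawn here, read from left to right, is a 1,3-dipolar cycloaddition of a diazo compound to an alkene.

Read the left side. In the diazo compound the chain runs C6, N3, N1. C6 carries an ethyl group and one hydrogen, N3 is drawn with the positive formal charge, and N1 with the negative one. In the alkene, C2-C8 is the double bond. C8 is a methylene end, and C2 carries a methyl group and a carbonyl group, whose carbon in turn bears a trifluoromethyl group.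

Now the right side. Two bonds form: C6-C2 and N1-C8. C6-N3 drops to a single bond, and so does C2-C8. N3-N1 is drawn double on both sides of the arrow, and in the product it stands inside the ring with both nitrogens neutral. C6 keeps its ethyl group, and C2 holds on to its methyl group and its carbonyl group.

Open from the drawing alone: how high the path goes, and where along it the transition state stands.

Conventions for what comes next. Unless something else is named, an energy here is an electronic energy at B3LYP-D3(BJ)/def2-SVP in the gas phase and a barrier is counted from the complex of the two partners. By bond order is meant the Wiberg bond order in the IAO basis, by charge the IAO charge.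

Along the path, the atoms to look at are C6 and C2, and N1 and C8. 2% of the way along the stretch of the path in which the bonds change, the electronic energy at B3LYP-D3(BJ)/def2-SVP in the gas phase lies 4.3 kcal/mol above the complex of the two partners; C6-C2 measures 2.78 Å (bond order 0.05), N1-C8 measures 2.57 Å (0.09).

The carbonyl group on C2 gets a line of its own: at the transition state it is s-trans, with its oxygen on the side of its bond to C2 away from the double bond C2-C8.

The path has a single stage. Where does the transition state lie? The transition state is reached at 46% of the stretch of the path in which the bonds change. At the transition state the two forming bonds stand, on average, at 37% of their change in bond order; under 40% counts as early and over 60% as late, so it is early; the per cent of the stretch measures something else, the place on the way.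

How high is the barrier? The calculation gives a barrier of 13.4 kcal/mol at B3LYP-D3(BJ)/def2-SVP in the gas phase, in electronic energy, above the complex of the two partners. Beside it stands a barrier of 14.8 kcal/mol at ωB97M-V/def2-TZVP//B3LYP-D3(BJ)/def2-SVP in the gas phase, in electronic energy, above the complex of the two partners.

Look again at C6-C2 and N1-C8. 49% of the way along the stretch of the path in which the bonds change, the electronic energy at B3LYP-D3(BJ)/def2-SVP in the gas phase lies 13.3 kcal/mol above the complex of the two partners; C6-C2 measures 2.30 Å (bond order 0.33), N1-C8 measures 2.00 Å (0.49). At 49% of that stretch the path is not yet at its end: the energy there lies 34.5 kcal/mol above the minimum at the product end of the path. The step comes with a -21.2 kcal/mol reaction energy at B3LYP-D3(BJ)/def2-SVP in the gas phase, in electronic energy, between the minima at the two ends of the path. With the geometries unchanged, a better level, ωB97M-V/def2-TZVP, gives this step a reaction energy of -29.8 kcal/mol.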